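Which groups sit on the reacting atoms? In `COC(=O)[c:3]1[n:6][n:8][cH:7][n:9][n:10]1`, a six-membered ring of four nitrogens and two carbons, C3 carries a methyl ester group and C7 a hydrogen. The two ring carbons stand opposite each other, and each has two ring nitrogens as neighbours: N6 and N10 at C3, N8 and N9 at C7.

What is the partner? `CN(C)C(=O)[C:11]#[CH:4]` is a terminal alkyne. C4 carries a hydrogen, and C11 carries a dimethylamide group, joined through the amide carbon. The triple bond C4-C11 links these two carbons.

What stands on the product side? One molecule, `COC(=O)[C@@:3]12[N:6]=[N:8][C@@H:7]([N:9]=[N:10]1)[C:11](C(=O)N(C)C)=[CH:4]2`. It is bicyclic, with C3 and C7 as bridgeheads, linked by three bridges of two atoms each: N6 and N8, N10 and N9, C4 and C11.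

The step drawn here, read from left to right, is a Diels-Alder reaction of an azine with an alkyne.

Which bonds are new? C3-C4 forms, and C7-C11 forms. The ring carbon with the ester group is bound to the alkyne carbon with the hydrogen, and the ring carbon with the hydrogen is bound to the alkyne carbon with the dimethylamide group. The four neighbours of C3 in the product are the ester carbon, N6, N10 and C4; those of C7 are its hydrogen, N8, N9 and C11.

Which bonds are gone? No pair of bonded atoms comes apart as drawn. What changes is how the remaining bonds are drawn. C3-N6, C3-N10, N8-C7 and N9-C7 each drops to a single bond. N6-N8 and N10-N9 each rises to a double bond. C4-C11, triple in the alkyne, stands as a double bond in the product.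

Reaction energies are differences between the separate, relaxed molecules of the two sides; the comparison is of electronic energies in the gas phase; one set of geometries, optimised at B3LYP-D3(BJ)/def2-SVP, serves both levels. At B3LYP-D3(BJ)/def2-SVP this step's reaction energy is -47.0 kcal/mol; at B3LYP-D3(BJ)/def2-TZVP it is -41.9 kcal/mol: a shift of +5.1 kcal/mol. Among the 182 steps counted for this class, the median shift is +5.2 kcal/mol, with eight of ten between +4.1 kcal/mol and +6.1 kcal/mol; this step is among those counted and lies inside that span. Given a further step of the class, add 5.2 kcal/mol to the value at B3LYP-D3(BJ)/def2-SVP, and the result estimates that step's reaction energy at B3LYP-D3(BJ)/def2-TZVP, give or take 1.1 kcal/mol, as far as that span reaches from the median; it is the shift's spread that the margin measures: how near either level comes to the true value is another matter. This step by the rule: -47.0 kcal/mol plus 5.2 kcal/mol comes to -41.8 kcal/mol; the calculation at B3LYP-D3(BJ)/def2-TZVP has -41.9 kcal/mol, a gap of 0.1 kcal/mol, inside the margin; taken over unchanged, the value at B3LYP-D3(BJ)/def2-SVP would lie 5.1 kcal/mol from the one at B3LYP-D3(BJ)/def2-TZVP.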